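In `[OH+]=C([C:8](C(F)(F)F)=[CH2:3])/[CH:1]=[CH:5]/C(F)(F)F` a trifluoromethyl group sits on C5 and a second one on C8. C3 is a methylene end with two hydrogens and no other group. C1 carries one hydrogen. C1 and C8 are both joined to the central carbon, whose oxygen bears a hydrogen and the formal positive charge.

The step as drawn is `[OH+]=C([C:8](C(F)(F)F)=[CH2:3])/[CH:1]=[CH:5]/C(F)(F)F>>OC1=[CH:1][C@H:5](C(F)(F)F)[CH2:3][C+:8]1C(F)(F)F`.

The step drawn here, read from left to right, is a Nazarov cyclisation.

Which bonds have to change? One bond forms: C3-C5. The product has a five-membered ring of carbon atoms, and the central carbon of the reactant is part of it. C3-C8 drops to a single bond, and C1-C5 drops to a single bond as well, while the bond between C1 and the central carbon rises to a double bond. The oxygen ends up as a neutral hydroxyl group, and the formal positive charge stands on C8, next to its trifluoromethyl group.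

What does the structure between the two ends look like, and how far has each of these bonds come there? Here bond orders are Wiberg bond orders in the IAO basis and charges are IAO charges, at B3LYP-D3(BJ)/def2-SVP. The optimised saddle point has a single imaginary frequency of 371i cm-1. The two atoms of the new bond stand apart in that structure, with a C3-C5 distance of 2.10 Å at the transition state, against a C3-C5 distance of 1.53 Å at the product end of the path.

What has become of the bonds themselves? The calculation has C3-C5 with a bond order of 0.43 at the transition state, C3-C8 with a bond order of 1.43 and C1-C5 with a bond order of 1.41. In terms of progress, C3-C5 has made 41% of its change in bond order.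

Where does this structure lie between reactant and product? This is a central transition state. Do the bond changes come apart into separate phases along the path? Along the path the bonds change in one stage.

What happens to the charge on the two atoms that meet? One end of the new bond has C3 with a charge of -0.13 e at the reactant end of the path and C3 with a charge of -0.17 e at the transition state. The other end has C5 with a charge of -0.05 e at the reactant end of the path and C5 with a charge of -0.08 e at the transition state.

That leaves the energies, and how high the climb to this structure is. For these, what follows is free energy (low modes after Grimme, 1 atm) at ωB97M-V/def2-TZVP on geometries from B3LYP-D3(BJ)/def2-SVP in the gas phase wherever nothing else is named, with each barrier counted from the minimum at the reactant end of the path. The calculation gives a barrier of 18.0 kcal/mol in free energy (low modes after Grimme, 1 atm) above the minimum at the reactant end of the path at ωB97M-V/def2-TZVP//B3LYP-D3(BJ)/def2-SVP in the gas phase.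

Where does the step end, once the ring is closed? The ring closure comes out with a reaction energy in free energy (low modes after Grimme, 1 atm) between the minima at the two ends of the path at ωB97M-V/def2-TZVP//B3LYP-D3(BJ)/def2-SVP in the gas phase that comes to -4.3 kcal/mol.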